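A: Start with what the forecaster could see. It had the two drawn structures, `Oc1ccc(/[CH:5]=[CH:6]/[O:8][CH2:7][CH:4]=[CH2:1])cc1` and `Oc1ccc([C@H:5]([CH2:1][CH:4]=[CH2:7])[CH:6]=[O:8])cc1`, the list of bonds that change, the level and the medium. It had no energy, no length and no bond order from the calculation.

B: And what do the structures alone say?

A: An allyl group hangs on O8 through C7. O8 sits on C6 of a double bond, and the other end of that double bond, C5, carries the hydroxyphenyl ring. C5-C1 forms. O8-C7 breaks. In the product C5-C6 has dropped to a single bond, C6 and O8 make up the double bond of an aldehyde, and the allyl double bond now lies between C7 and C4.

B: How did the reasoning on the barrier go?

A: The forecaster reasoned that the ring on C5 would lose part of its conjugation with the double bond as C5 turns tetrahedral. It thought that this loss should push the barrier up. It also expected the ring to spread out the character building on C5, which should pull the barrier down. The forecaster judged that the two effects would roughly cancel, so the barrier should stay near that of the unsubstituted parent. The distant hydroxyl group was expected to matter hardly at all.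

B: And the geometry?

A: The forecaster expected the breaking side to run ahead of the forming side. It guessed a stretched carbon-oxygen bond and a carbon-carbon contact that would still be long. It thought that the ring on C5 would lengthen that contact a bit further. The forecaster argued that the bare allyl side could not support much positive charge, so the saddle point should not turn strongly dissociative. It should lie midway between the two sides.

B: Now the optimised saddle point. What is its shape?

A: The six reacting atoms form a ring in a chair, and the structure has a single imaginary frequency of 389i cm-1. On the forming side the calculation finds a C5-C1 distance of 2.40 Å at the transition state.

B: Against the estimate?

A: The forecast of 2.30 Å for C5-C1 was 0.10 Å too short, which counts as a hit.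

B: Then the bond to oxygen.

A: It starts with an O8-C7 distance of 1.42 Å at the reactant end of the path, and the saddle point shows an O8-C7 distance of 1.96 Å at the transition state. For this length, the forecast of 1.95 Å for O8-C7 was 0.01 Å too short, which counts as a hit.

B: Lengths are one gauge. How far have the bonds come by bond order?

A: A convention is needed here: charges are IAO charges and bond orders are Wiberg bond orders in the IAO basis, at B3LYP-D3(BJ)/def2-SVP. By that gauge C5-C1 has covered 28% of the way to its product bond order at the transition state, and O8-C7 has covered 57% of the way to its product bond order. Over both, the two forming and breaking bonds have made 42% of their change in bond order on average.

B: Where does that place the saddle point along the path?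

A: The blind forecast that the transition state would be central holds: this is a central transition state.

B: That leaves the energy. What is the convention?

A: In what comes next, the level is ωB97M-V/def2-TZVP//B3LYP-D3(BJ)/def2-SVP in the gas phase and the energies are given in free energy (low modes after Grimme, 1 M), unless something else is named; a barrier is counted from the reactant at its lowest located minimum. The product side comes out with a -17.1 kcal/mol reaction energy in free energy (low modes after Grimme, 1 M) between the separate, relaxed molecules of the two sides at ωB97M-V/def2-TZVP//B3LYP-D3(BJ)/def2-SVP in the gas phase.

B: And the height of the climb?

A: The computed result is a 30.7 kcal/mol barrier in free energy (low modes after Grimme, 1 M) above the reactant at its lowest located minimum at ωB97M-V/def2-TZVP//B3LYP-D3(BJ)/def2-SVP in the gas phase.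

B: How does the estimate stand?

A: As to the height, the blind forecast of 29.5 kcal/mol for the barrier in free energy (low modes after Grimme, 1 M) above the reactant at its lowest located minimum at ωB97M-V/def2-TZVP//B3LYP-D3(BJ)/def2-SVP in the gas phase was 1.2 kcal/mol too low, which counts as a hit.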